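The benzene ring of the left-hand molecule carries two groups, meta to each other: a furan ring, attached through the furan carbon next to oxygen, and an isocyanide group, attached through its nitrogen. The step as drawn is `c1coc(-c2ccc[c:4]([N+:5]#[C-:3])c2)c1>>c1coc(-c2ccc[c:4]([C:3]#[N:5])c2)c1`. As drawn, from left to right, this step is a rearrangement of an isocyanide to a nitrile. On the reactant side the benzene carbon C4 holds N5 of that group. N5 carries a formal plus charge, and C3, the terminal atom of the group, carries a formal minus charge. On the product side the benzene ring carries a cyano group at that same position, attached through its carbon. C3 stands on C4 there, and N5 is the terminal atom. Neither C3 nor N5 has a formal charge in this molecule. The new bond is C4-C3, between the ring carbon and the carbon of the group. The bond that is gone is C4-N5, between the same ring carbon and the nitrogen. C4 is the one atom that stands in both bond changes. One molecule stands on the left and one on the right, made of the same atoms.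

The class is one in which one molecule becomes another; each reaction energy is the difference between the reactant and the product, each at its lowest located minimum: what the product side has, less what the reactant side has; everything here is at B3LYP-D3(BJ)/def2-SVP in the gas phase, the geometries and harmonic frequencies too; 298.15 K, every species an ideal gas at 1 atm. In electronic energy the reaction energy is -19.2 kcal/mol, in free energy -18.8 kcal/mol: this step's correction comes to +0.4 kcal/mol. The number of molecules stays the same, so translation and nearly all rotation carry over: the entropy term alone comes to +0.1 kcal/mol; beside the entropy term stands +0.3 kcal/mol of zero-point energy and thermal enthalpy. For the 14,077 computed steps of whatever class in which one molecule becomes another, the largest with 26 non-hydrogen atoms, the correction has a median of 0.0 kcal/mol, and four in five lie between -1.7 kcal/mol and +2.8 kcal/mol; for a step whose class is not counted, that gives: the electronic reaction energy as it stands, margin 2.8 kcal/mol. In this class by itself 192 steps are counted: a median correction of +0.4 kcal/mol, with four in five from +0.1 kcal/mol to +0.5 kcal/mol; this step's own correction lies inside that range. The finer rule puts the reaction energy in free energy of a further step of the class at its electronic reaction energy plus 0.4 kcal/mol, margin 0.3 kcal/mol (how far that range reaches from its median); what the margin covers is the correction's spread, not the error of a reaction energy. Here the rule by the count of molecules leaves -19.2 kcal/mol as it stands, and the calculation gives -18.8 kcal/mol: a gap of 0.4 kcal/mol, inside that rule's margin of 2.8 kcal/mol. With the class's median, -19.2 kcal/mol plus 0.4 kcal/mol, the estimate for this step, -18.8 kcal/mol, meets the computed value to the tenth; of the two the class's rule lands nearer.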